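`Fc1ccc(C(c2ccc(F)cc2)[S@H+:4][SiH2-:5])cc1>>Fc1ccc(C(c2ccc(F)cc2)[S:4][SiH3:5])cc1`

`CCC(CC)[S@@H+:4][SiH2-:5]>>CCC(CC)[S:4][SiH3:5]`

The two reactions shown share their class: either one, taken from left to right as drawn, is a shift of a hydrogen from sulfur to silicon in the Lewis adduct of a silylene with a single thiol molecule, the second half of the insertion into the S-H bond, computed in the gas phase.

The atoms S4, Si5 and H4 make up the reacting core of both the 4-fluorophenyl member and the ethyl member. On each left-hand side, S4 bears a formal positive charge and has three bonds: to a carbon atom, to Si5 and to H4. Si5 bears a formal negative charge and carries two hydrogen atoms in addition to its bond to S4. On each right-hand side, the molecule has no formal charges. S4 has two bonds, to the carbon atom and to Si5, and Si5 has four, three of them to hydrogen atoms, with the former H4 among those three. In both reactions the Si5-H4 bond forms and the S4-H4 bond breaks. The carbon atom bonded to S4 is unlabelled and carries one hydrogen atom and two identical groups, and these groups are what is changed from one member to the other. In the 4-fluorophenyl member they are two 4-fluorophenyl rings, each with its fluorine atom in the para position of the ring. In the ethyl member they are two ethyl groups. On the left-hand side and on the right-hand side alike, each group is attached to that carbon atom, next to S4, and so stands one atom away from S4.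

For both members the reaction energy is taken between the reactant and the product, each at its lowest located minimum, right-hand side less left-hand side; gas phase and electronic energy are common to the four reaction energies; lower means further towards the negative; at 1.0 kcal/mol or less apart, two reaction energies are too close to call; reactants and products keep the structures optimised at B3LYP-D3(BJ)/def2-SVP, at whichever level their energy is computed.

At B3LYP/def2-SVP, -44.4 kcal/mol is computed as the reaction energy of the 4-fluorophenyl member, -43.8 kcal/mol as that of the ethyl member; with a difference of 0.6 kcal/mol no lower member is named.

Taken at B3LYP-D3(BJ)/def2-SVP, the reaction energy is -45.1 kcal/mol in the 4-fluorophenyl member's case and -42.8 kcal/mol in the ethyl member's; the difference comes to 2.3 kcal/mol, and the lower value belongs to the 4-fluorophenyl member.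

The difference, the ethyl member's reaction energy less the 4-fluorophenyl member's, is what a formal exchange would cost or give: the ethyl member's reaction forwards together with the 4-fluorophenyl member's backwards.

The 4-fluorophenyl member's reaction energy shifts by -0.7 kcal/mol between B3LYP/def2-SVP and B3LYP-D3(BJ)/def2-SVP; the ethyl member's shifts by +1.0 kcal/mol; the difference was +0.6 kcal/mol and becomes +2.3 kcal/mol: a change of 1.7 kcal/mol.

From 117 reactions of this class 123 pairs were formed and counted: the median shift of a reaction energy is 0.8 kcal/mol in size, the median change of a difference 1.1 kcal/mol; eight in ten differences change by 2.2 kcal/mol or less; of 53 pairs with a lower member at B3LYP/def2-SVP, that member is still the lower at B3LYP-D3(BJ)/def2-SVP in 26, the other one in 5, and the call is too close in 22; the pairs counted for the class include this pair.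

On a further pair from this class, no correction is applied: the difference at B3LYP/def2-SVP is taken over at B3LYP-D3(BJ)/def2-SVP, and eight times out of ten that misses by 2.2 kcal/mol or less; the ranking is kept in 26 of 53 ranked pairs; single reaction energies are shifted no more than differences in this class: 0.8 kcal/mol against 1.1 kcal/mol in the median; the accuracy of either level is not what these counts test.

This pair: a change of 1.7 kcal/mol in the difference, within the 2.2 kcal/mol that covers eight pairs in ten; at B3LYP/def2-SVP no lower member can be named, while at B3LYP-D3(BJ)/def2-SVP the 4-fluorophenyl member lies lower.

How often such an estimate holds was counted on some computed cases of the class; for further cases it may hold less often.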